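Which bonds have to be made in `COC(=O)[C:7]#[N+:4][S-:3].CC[C:9]#[C:6]C(=O)OC>>CC[c:9]1[c:7](C(=O)OC)[n:4][s:3][c:6]1C(=O)OC`, and which have to give up bond order? The step drawn here, read from left to right, is a 1,3-dipolar cycloaddition of a nitrile sulfide to an alkyne. Two new bonds are needed. C7-C9 forms between the nitrile sulfide carbon and one alkyne carbon, and S3-C6 forms between the sulfur and the other alkyne carbon. As drawn, no bond is lost outright.

The nitrile sulfide `COC(=O)[C:7]#[N+:4][S-:3]` has its three reacting atoms in a row: C7, N4 and S3. C7 is joined to N4 by a triple bond, and N4 is joined to S3. N4 carries the formal positive charge and S3 the formal negative charge. Beyond this row, C7 bears a methyl ester group.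

The alkyne `CC[C:9]#[C:6]C(=O)OC` has its triple bond between C9 and C6. C9 bears an ethyl group and C6 bears a methyl ester group, so the two alkyne ends carry different groups. In the reaction as drawn, the ester-bearing C7 pairs with the ethyl-bearing C9, and S3 pairs with the ester-bearing C6.

The product `CC[c:9]1[c:7](C(=O)OC)[n:4][s:3][c:6]1C(=O)OC` is an isothiazole, a five-membered ring with nitrogen and sulfur as neighbours. The formal charges are gone, and the triple bonds C7-N4 and C9-C6 are now both bonds of the ring. The ethyl group on C9 stands between the two ester groups, with the one on C7 next to N4 and the one on C6 next to S3.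

Both barriers are electronic energies in the gas phase, counted from the separated molecules, on geometries from B3LYP-D3(BJ)/def2-SVP. At B3LYP-D3(BJ)/def2-SVP this step's barrier is 5.4 kcal/mol, at B3LYP-D3(BJ)/def2-TZVP 8.5 kcal/mol: a move by +3.1 kcal/mol. For that change the class's median is +2.4 kcal/mol over 298 steps computed alike; eight of ten lie between +1.8 kcal/mol and +3.4 kcal/mol; this step lies inside that span. For a next step of this class computed alike: add the class's median to the barrier at B3LYP-D3(BJ)/def2-SVP and allow for 1.0 kcal/mol: so near the sum came to the barrier at B3LYP-D3(BJ)/def2-TZVP in eight of ten or more of these steps. Held against this step: the sum, 7.8 kcal/mol, lies 0.7 kcal/mol from the barrier at B3LYP-D3(BJ)/def2-TZVP, 8.5 kcal/mol: inside the allowance.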